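In `Fc1cccc(/[CH:1]=[CH:5]/[CH2:9][Si:2](F)(F)F)c1>>Fc1cccc([C@@H:1]([CH:5]=[CH2:9])[Si:2](F)(F)F)c1` two bonds at silicon are at stake: Si2-C1 forms and Si2-C9 breaks, with Si2 crossing from one end of the three-carbon chain C9, C5, C1 to the other. The reactant carries Si2, with its three fluorines, on the methylene carbon C9, which has two hydrogens. C9 is joined to C5, a carbon with one hydrogen, and C5 is joined by a double bond, drawn trans, to C1. C1 has one hydrogen and a benzene ring, and that ring has a fluorine at the position meta to C1. In the same step C5-C1 drops to a single bond and C9-C5 rises to a double bond. The product is new at both ends of the chain: C9 now closes it as a terminal methylene group, and C1 is a stereocentre with the configuration as drawn, bearing Si2, the fluorinated ring, C5 and its hydrogen.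

A card (a summary in numbers, counted over reactions of one class) of this reaction's class rests on 34 reactions that we have computed ourselves; each is, as drawn, a 1,3-silyl shift of an allylsilane; these reactions all start from an allylsilane with an (E) group at position 3 and three fluorines on silicon. All energies here are electronic, at ωB97M-V/def2-TZVP//B3LYP-D3(BJ)/def2-SVP in the gas phase, and a barrier is measured from the minimum at the reactant end of the path. 47.0 kcal/mol is the card's median barrier, and 44.6 kcal/mol to 50.2 kcal/mol holds eight of ten of its barriers. For a member left out, the estimate by the others' median lies 1.5 kcal/mol from its calculated barrier on the mean; it comes within two kcal/mol for 71% of the members. For this reaction the estimate, the median of the other members, is 47.0 kcal/mol. For this reaction the calculation gives a barrier of 47.2 kcal/mol. This barrier lies inside the span in which eight of ten of the card's barriers lie. By 0.2 kcal/mol the estimate is too low: a miss smaller than the card's mean error, 1.5 kcal/mol. At the saddle point, Si2-C1: between 2.14 Å and 2.20 Å in eight of ten of the card's reactions, 2.18 Å by the card's estimate, 2.19 Å in the calculation; Si2-C9: between 2.15 Å and 2.23 Å in eight of ten of the card's reactions, 2.21 Å by the card's estimate, 2.22 Å in the calculation.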